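Which groups sit on or next to the reacting atoms? The reaction as drawn is `Fc1c(F)c(F)c([N:5]=[N+:2]=[N-:1])c(F)c1F.CCN(C)[C:6]#[N:4]>>CCN(C)[c:6]1[n:5](-c2c(F)c(F)c(F)c(F)c2F)[n:2][n:1][n:4]1`.

As drawn, from left to right, this step is a 1,3-dipolar cycloaddition of an organic azide to a cyano group.

What does the azide carry? In `Fc1c(F)c(F)c([N:5]=[N+:2]=[N-:1])c(F)c1F` the chain of N5, N2 and N1 is attached through N5 to a benzene ring, and each of the other five ring positions bears a fluorine atom. The two ring carbons next to the point of attachment each hold a fluorine. N2 carries a formal positive charge. N1, the end of the chain, carries a formal negative charge and no substituent.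

What does the other molecule carry? In `CCN(C)[C:6]#[N:4]` C6 is joined to N4 by a triple bond, and its remaining bond goes to an amino nitrogen that holds an ethyl group and a methyl group. N4, the end of the cyano group, has no substituent.

Which bonds change? Two bonds form: N5-C6 joins the substituted azide nitrogen to the cyano carbon, and N1-N4 joins the two chain ends. C6-N4 is drawn triple in the reactant and as a ring bond in the product. N5-N2 and N2-N1 are drawn double in the azide and as ring bonds in the product.

What is new in the product? `CCN(C)[c:6]1[n:4][n:1][n:2][n:5]1-c1c(F)c(F)c(F)c(F)c1F` has a five-membered ring of C6, N5, N2, N1 and N4, and it has no formal charges. N5 now bears the pentafluorophenyl group as a ring atom, and C6 bears the amino nitrogen.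

In this class two molecules meet at the saddle point; its barriers here are measured from the separated molecules, at B3LYP-D3(BJ)/def2-SVP, on that level's own geometries and harmonic frequencies, each gas ideal at 1 atm, 298.15 K.

Three terms lead from the electronic barrier to the free energy of activation: zero-point energy, thermal enthalpy, and minus the temperature times the entropy, each as a change.

This step's barrier is 19.4 kcal/mol in electronic energy and 33.2 kcal/mol in free energy: a correction of +13.8 kcal/mol.

Two molecules become one unit at the saddle point, so free motion turns into vibration: the entropy term alone comes to +13.6 kcal/mol.

The class is counted over 31 steps: their median correction is +13.6 kcal/mol, and four in five of them fall between +12.8 kcal/mol and +14.3 kcal/mol; the step told here lies inside that range.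

Expect a further step's barrier in free energy to be its electronic barrier plus 13.6 kcal/mol, with a margin of 0.8 kcal/mol, as in at least four of five counted steps of the class.

Tried on this step: 19.4 kcal/mol and 13.6 kcal/mol add up to 33.0 kcal/mol; the calculation gives 33.2 kcal/mol: 0.2 kcal/mol off, inside the margin.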